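Reading `C/[CH:4]=[CH:5]\[CH2:7][O:8]/[CH:6]=[CH:9]/c1ccc(O)cc1>>C[C@H:4]([CH:5]=[CH2:7])[C@@H:9](c1ccc(O)cc1)[CH:6]=[O:8]` from left to right, I see a methyl group on C4 and a para-hydroxyphenyl ring on C9. C4 is double-bonded to C5 in a cis crotyl unit, C5 is joined to C7, and C7 carries the ether oxygen O8. O8 is joined to C6, and C6 is double-bonded to C9, so the aryl ring sits on a vinyl ether. In the drawn product, C4 and C9 are bonded to each other and each still carries its group. C9-C4 forms and O8-C7 breaks. C6-O8 rises to a double bond, which is the aldehyde group. C7-C5 rises to a double bond at a methylene end. C9-C6 drops to a single bond, and C5-C4 drops to a single bond.

The step drawn here, read from left to right, is a Claisen-type [3,3]-sigmatropic rearrangement of an allyl vinyl or allyl aryl ether, sulfide or amine.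

The forecaster reasoned that the methyl group on C4 would push the barrier up slightly. It thought that the aryl ring would add to that by losing its conjugation, and it reasoned that the same ring would give part of that back at C9 in the transition state. The forecaster inferred its barrier from that of a plain allyl vinyl ether, with small corrections for these effects. The forecaster expected the ring and the ether oxygen to make O8-C7 easy to break, so O8-C7 should change before C9-C4. The transition state should be central, since the bonding changes would balance overall. The path should run in one stage, through a single saddle with no intermediate.

Now for the path itself: here the level is B3LYP-D3(BJ)/def2-SVP in the gas phase, energies are told in electronic energy and a barrier is measured from the minimum at the reactant end of the path, save where something else is named. By bond order is meant the Wiberg bond order in the IAO basis. Take the two bonds drawn as changing, O8-C7 and C9-C4.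

26% of the way along the stretch of the path in which the bonds change, the electronic energy at B3LYP-D3(BJ)/def2-SVP in the gas phase lies 21.6 kcal/mol above the minimum at the reactant end of the path; C9-C4 measures 2.59 Å (bond order 0.13), O8-C7 measures 1.84 Å (0.56).

Where does the transition state lie? The transition state is reached at 39% of the stretch of the path in which the bonds change. The blind forecast that the transition state would be central holds: the two forming and breaking bonds have made 44% of their change in bond order at the transition state, on average: by that measure (under 40% early, over 60% late) it is central; where it lies on the way, in per cent of the stretch, is another measure. The six atoms C4, C5, C7, O8, C6 and C9 form the ring of the transition state, in a chair.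

For the climb to that saddle point, the calculation gives a barrier of 29.6 kcal/mol in electronic energy above the minimum at the reactant end of the path at ωB97M-V/def2-TZVP//B3LYP-D3(BJ)/def2-SVP in the gas phase. Next to it stands a barrier of 23.5 kcal/mol in electronic energy above the minimum at the reactant end of the path at B3LYP-D3(BJ)/def2-SVP in the gas phase. The blind forecast of 27.0 kcal/mol for the barrier in electronic energy above the minimum at the reactant end of the path at B3LYP-D3(BJ)/def2-SVP in the gas phase came out 3.5 kcal/mol too high.

Do O8-C7 and C9-C4 change together or one after the other? O8-C7 reaches half of its change at 31% of the stretch of the path in which the bonds change, and C9-C4 reaches half of its change at 61% of that stretch. The blind forecast that O8-C7 would change before C9-C4 along the path holds: along the path C9-C4 lags behind O8-C7. On the form of the path, the forecast that the path would run in one stage holds: along the path the bonds change in one stage.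

Back to C9-C4 and O8-C7 once more. 75% of the way along the stretch of the path in which the bonds change, the electronic energy at B3LYP-D3(BJ)/def2-SVP in the gas phase lies 13.9 kcal/mol above the minimum at the reactant end of the path; C9-C4 measures 2.04 Å (bond order 0.62), O8-C7 measures 2.39 Å (0.08).

The path goes on beyond the point at 75% of that stretch: the energy there is still 23.7 kcal/mol above the minimum at the product end of the path. The step has a reaction energy that comes to -9.8 kcal/mol in electronic energy between the minima at the two ends of the path at B3LYP-D3(BJ)/def2-SVP in the gas phase.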